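Let us begin with what is drawn on the board. We have `C/[N+:4]([CH2-:1])=[CH:9]/C` on one side and the alkyne `COC(=O)OC[C:3]#[CH:6]` on the other. In the molecule on the left, N4 stands between two carbons and carries a methyl group of its own; C1 is a bare methylene end, while C9 bears one hydrogen and one methyl group. In the alkyne, C6 is the terminal carbon and carries a hydrogen, and C3 is the internal carbon, joined to the methylene that leads on to the carbonate. Each partner therefore offers one substituted carbon and one unsubstituted carbon, and we can pair them in two ways.

Let us write the pairings out. The substituted carbon at substituted carbon path is `C/[N+:4]([CH2-:1])=[CH:9]/C.COC(=O)OC[C:3]#[CH:6]>>COC(=O)OC[C:3]1=[CH:6][CH2:1][N:4](C)[C@H:9]1C`: C9-C3 forms, C1-C6 forms, and the product is `COC(=O)OCC1=CCN(C)[C@H]1C`. The substituted carbon at unsubstituted carbon path is `C/[N+:4]([CH2-:1])=[CH:9]/C.COC(=O)OC[C:3]#[CH:6]>>COC(=O)OC[C:3]1=[CH:6][C@H:9](C)[N:4](C)[CH2:1]1`: C9-C6 forms, C1-C3 forms, and the product is `COC(=O)OC[C:3]1=[CH:6][C@H:9](C)[N:4](C)[CH2:1]1`. Both products are five-membered rings holding N4, with a double bond between C3 and C6. What differs is where the methyl-bearing carbon ends up: in the one product C9 stands next to C3, and in the other C9 stands next to C6.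

What would one expect from the structures alone? The forecaster reasoned that pairing C9 with C3 would bring the methyl group and the carbonate methylene together at one forming bond. The forecaster reasoned that pairing C9 with C6 and C1 with C3 would set each substituent across from a hydrogen. It thought that C9 would be the more nucleophilic end of its molecule, with the methyl group pushing electron density onto it. It reasoned that attack at C6 should leave developing charge on C3, where the carbonate methylene could help. The forecaster argued that the leading bond should be C9-C6. The forecaster expected that the substituted carbon at unsubstituted carbon path would have the lower barrier.

The level is ωB97M-V/def2-TZVP//B3LYP-D3(BJ)/def2-SVP in the gas phase, the energies are given in electronic energy and a barrier is counted from the separated molecules, unless something else is named. The blind forecast that the substituted carbon at unsubstituted carbon path would have the lower barrier does not hold: the barrier in electronic energy above the separated molecules at ωB97M-V/def2-TZVP//B3LYP-D3(BJ)/def2-SVP in the gas phase on the substituted carbon at substituted carbon path, -2.0 kcal/mol, and that on the substituted carbon at unsubstituted carbon path, -1.9 kcal/mol, are about the same.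

Now we walk along each path to its saddle point and look at the two new bonds. At each saddle point the reacting atoms form a ring of five atoms. Bond orders are Wiberg bond orders in the IAO basis, at B3LYP-D3(BJ)/def2-SVP.

We take the pairing of C9 with C3 and C1 with C6 to start with. In that structure, C9-C3 at the transition state of the substituted carbon at substituted carbon path, 2.54 Å, is longer than C1-C6, 2.47 Å. C9-C3 has covered 17% of the way to its product bond order at the transition state of the substituted carbon at substituted carbon path, and C1-C6 has covered 20% of the way to its product bond order. C1-C6 and C9-C3 are about equally far along at the transition state of the substituted carbon at substituted carbon path.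

Now we move across the board to the pairing of C9 with C6 and C1 with C3. Here, C9-C6 at the transition state of the substituted carbon at unsubstituted carbon path, 2.47 Å, is shorter than C1-C3, 2.56 Å. As for the bond orders in this structure, C9-C6 has covered 20% of the way to its product bond order at the transition state of the substituted carbon at unsubstituted carbon path, and C1-C3 has covered 18% of the way to its product bond order. The transition state is early in both paths.

With both saddle points on the board, we return to the two barriers and ask how they stand against each other. The barrier in electronic energy above the separated molecules at ωB97M-V/def2-TZVP//B3LYP-D3(BJ)/def2-SVP in the gas phase of the substituted carbon at unsubstituted carbon path and that of the substituted carbon at substituted carbon path lie 0.1 kcal/mol apart, which counts as about the same. The substituted carbon at substituted carbon path and the substituted carbon at unsubstituted carbon path lie too close to name a winner.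

What about the product side of each path, where the five-membered rings stand finished? The reaction energy in electronic energy between the separate, relaxed molecules of the two sides at ωB97M-V/def2-TZVP//B3LYP-D3(BJ)/def2-SVP in the gas phase on the substituted carbon at substituted carbon path, -88.1 kcal/mol, and that on the substituted carbon at unsubstituted carbon path, -88.0 kcal/mol, are about the same. One further pair of barriers belongs on the board: the barrier in electronic energy above the separated molecules at B3LYP-D3(BJ)/def2-SVP in the gas phase on the substituted carbon at substituted carbon path, -5.0 kcal/mol, and that on the substituted carbon at unsubstituted carbon path, -4.6 kcal/mol, are about the same.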